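Look at what the forecaster had on the desk: the drawn structures, the list of bonds that change, the level, the medium and the question. It saw no number from the calculation.

On the left stands `CC[C:7](=[O:9])/[C:8](F)=[C:4](/C)[O:3][SiH:2](C)C`, on the right `CC/[C:7]([O:9][SiH:2](C)C)=[C:8](\F)[C:4](C)=[O:3]`. Read the reactant with me. O3 carries the silyl group, whose silicon Si2 bears one hydrogen and two methyl groups. O3 sits on C4, and C4 carries a methyl group and a double bond to C8. C8 carries the fluorine and joins C7, and C7 carries the ethyl group and the ketone oxygen O9. In the product Si2 sits on O9, and O3 is the ketone oxygen. So O9-Si2 forms and O3-Si2 breaks. C7-C8 rises to a double bond and C8-C4 drops to a single bond. C4-O3 rises to a double bond and O9-C7 drops to a single bond.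

As drawn, from left to right, this step is a 1,5-shift of a silyl group between the two oxygens of a silyl enol ether of a 1,3-dicarbonyl compound.

What can you make of this with no computer at hand? The forecaster pictured a pentacoordinate silicon between the two oxygens at the transition state. It reasoned that reactant and product were close to mirror images, because the silylated enol carbon differed only in bearing ethyl or methyl. The forecaster concluded that the transition state should be central. It expected the two silicon-oxygen distances to be nearly equal, with the breaking bond marginally shorter. The forecaster thought silicon tolerant of hypervalent coordination, so it expected both partial bonds to be only modestly stretched beyond a normal single bond.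

And the height of the pass? The forecaster reasoned that the fluorine on C8 would make the oxygens less basic toward silicon and raise the barrier a little. It expected the small silyl group, with its hydrogen on silicon, to ease the pentacoordinate state. The forecaster inferred a value for the barrier from the balance of the two.

Now to the calculation. The level is ωB97M-V/def2-TZVP//B3LYP-D3(BJ)/def2-SVP in the gas phase and the energies are given in enthalpy, unless something else is named; a barrier is counted from the minimum at the reactant end of the path. The optimised saddle point carries a single imaginary frequency of 139i cm-1. How high does the path go? From the reactant you face a barrier of 9.2 kcal/mol in enthalpy above the minimum at the reactant end of the path at ωB97M-V/def2-TZVP//B3LYP-D3(BJ)/def2-SVP in the gas phase. The blind forecast of 21.0 kcal/mol for the barrier in enthalpy above the minimum at the reactant end of the path at ωB97M-V/def2-TZVP//B3LYP-D3(BJ)/def2-SVP in the gas phase came out 11.8 kcal/mol too high. Across the whole step the computed figure is a reaction energy in enthalpy between the minima at the two ends of the path at ωB97M-V/def2-TZVP//B3LYP-D3(BJ)/def2-SVP in the gas phase that comes to 1.2 kcal/mol.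

Next, the silicon-oxygen distances. For the bond that forms, the optimised structures have an O9-Si2 distance of 1.71 Å at the product end of the path and an O9-Si2 distance of 1.94 Å at the transition state. The forecast of 2.00 Å for O9-Si2 came out 0.06 Å too long, which counts as a hit. For the bond that breaks, you find an O3-Si2 distance of 1.72 Å at the reactant end of the path and an O3-Si2 distance of 1.92 Å at the transition state. The forecast of 1.97 Å for O3-Si2 came out 0.05 Å too long, which counts as a hit.

How far have the bonds come at the top of the pass? By bond order is meant the Wiberg bond order in the IAO basis, by charge the IAO charge, at B3LYP-D3(BJ)/def2-SVP. Around silicon the structure has a bond order of 0.45 for O9-Si2 at the transition state and a bond order of 0.45 for O3-Si2. Along the carbon chain it shows a bond order of 1.30 for C7-C8 and a bond order of 1.34 for C8-C4. The two carbon-oxygen bonds show a bond order of 1.37 for C4-O3 and a bond order of 1.41 for O9-C7.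

What about the charges? On silicon you find 1.16 e on Si2 at the reactant end of the path and then 1.13 e on Si2 at the transition state. The oxygen giving up silicon shows -0.54 e on O3 at the reactant end of the path and then -0.48 e on O3 at the transition state. The oxygen taking it up shows -0.44 e on O9 at the reactant end of the path and then -0.45 e on O9 at the transition state.

And the motion over the top? O9-Si2 makes up 50% of the stretching of the two forming and breaking bonds in the imaginary mode, and O3-Si2 makes up 50% of the stretching of the two forming and breaking bonds in the imaginary mode. The structure as a whole has a synchronicity of 0.77 at the transition state. O9-Si2 has made 61% of its change in bond order at the transition state, and O3-Si2 has made 38% of its change in bond order. The two forming and breaking bonds have made 49% of their change in bond order on average. The blind forecast that the transition state would be central holds: the saddle point is central.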